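Here are the bonds that have to be made and broken: `N#Cc1cccc([C@H]2C[C@H:7]3[CH:3]=[CH:5][C@@H:9]2[C:1](=O)[O:2]3)c1>>O=[C:1]=[O:2].N#Cc1cccc([C@H]2C[CH:7]=[CH:3][CH:5]=[CH:9]2)c1`. C9-C1 breaks and C7-O2 breaks. C9-C5 rises to a double bond, C3-C7 rises to a double bond, and O2-C1 rises to a double bond. C5-C3 drops to a single bond. No pair of atoms that stands unbonded in the starting material ends up bonded.

The starting material is a bridged bicyclic lactone. Its carbon skeleton is a six-membered ring with one double bond, and a two-atom ester bridge spans that ring from one bridgehead to the other. C1 is the carbonyl carbon of the bridge, joined to the bridgehead C9. O2 is the ester oxygen of the bridge, joined to the bridgehead C7. C3 and C5 are the two alkene carbons, with C3 on C7 and C5 on C9. C7 also carries a methylene. The methylene is bonded to the carbon that bears the aryl group, and this carbon is bonded to C9. The aryl group carries a cyano group in the meta position.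

Now follow the bridge out of the molecule. With C9-C1 and C7-O2 broken, C1 and O2 leave as a unit, and C1 keeps its carbonyl oxygen, so the fragment is carbon dioxide. The six-membered carbon ring remains. It now holds two double bonds, between C3 and C7 and between C5 and C9, joined through the single bond between C3 and C5, so the ring is a conjugated cyclohexadiene. C7 and C9 stop being stereocentres, and the aryl-bearing carbon stays one.

How high is the barrier to this loss of carbon dioxide?

Each number in a solvent rests on single points at the gas-phase geometries, in electronic energy at B3LYP-D3(BJ)/def2-SVP, and is set against the gas phase; the barrier is counted from the minimum at the reactant end of the path; up to 0.5 kcal/mol counts as about the same. The calculation gives this extrusion a barrier of 31.6 kcal/mol in the gas phase. In acetonitrile the conductor-like model lowers the barrier by 2.2 kcal/mol and SMD lowers it by 1.9 kcal/mol. In toluene the conductor-like model lowers the barrier by 1.1 kcal/mol and SMD lowers it by 0.9 kcal/mol. Of the two solvents in the conductor-like model, acetonitrile gives the lower barrier, by 1.1 kcal/mol. By charge is meant the IAO charge. The labelled atoms are the carbonyl carbon C1, the ester oxygen O2, the bridgeheads C7 and C9, and the alkene carbons C3 and C5; at them C9-C1 breaks, C7-O2 breaks, C9-C5 rises to a double bond, C3-C7 rises to a double bond, O2-C1 rises to a double bond, and C5-C3 drops to a single bond. The labelled atoms bear about as much charge, whatever its sign, at the transition state as at the reactant end of the path. Of every 100 steps computed alike whose labelled atoms bear about as much charge, signs aside, at the transition state, acetonitrile in the conductor-like model lowers the barrier in 47, leaves it about the same in 35 and raises it in 18: this step is one of the 47 with the lower barrier; in SMD acetonitrile lowers this step's barrier.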